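I read the drawing before anything else. Here is the step: `C(C)(C)COc1ccc(cc1C#N)-c1ncn[c:7]([O-:1])c1.C[CH2:4][Br:5]>>c1cc(cc(C#N)c1OCC(C)C)-c1ncn[c:7](c1)[O:1][CH2:4]C.[Br-:5]`. O1 carries the negative charge and sits on C7. C7 is a carbon of a six-membered ring with two nitrogens, and its ring neighbours are one nitrogen and one carbon. In the bromoethane, C4 is a methylene carbon. It bears Br5, a methyl group and two hydrogens. I commit to the bonds as drawn: O1-C4 forms and C4-Br5 breaks.

In kind, the step is a substitution of halide by an aryloxide.

Now my questions. How high is the saddle point of this step? In which kind of energy do I quote it? From where do I count it?

I need a convention before I need a number. The scale is gas-phase electronic energy, from the separated molecules, unless said otherwise. A neural network potential named OrbMol v2 gave both energies and geometries.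

I take the plain number. The saddle point of this step has a barrier of 4.1 kcal/mol, in electronic energy, above the separated molecules. The barrier is that of one initial conformer.

I hold on to that and change one thing at a time. The kind of energy comes up now, and free energy is the next kind on my list. The treatment of low modes after Grimme gives each vibration an entropy between that of a harmonic oscillator and that of a free rotor, closer to the rotor the softer the vibration, while zero-point energy and enthalpy stay harmonic. Free energy (low modes treated after Grimme, 1 atm and 298 K) instead of electronic energy raises the barrier from the separated molecules by 13.0 kcal/mol. I write that down as a barrier of 17.1 kcal/mol, in free energy, above the separate molecules.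

Now the zero. Two partners give me two places to count from: apart, or as the pair they form. I take the second place. From the complex of the two partners the electronic barrier is 11.8 kcal/mol higher than from the isolated molecules. Written out, the same saddle point has a barrier of 15.9 kcal/mol, in electronic energy, above the partners' complex. Beside it stands a barrier of 16.8 kcal/mol, in free energy, above the partners' complex. The potential was built to copy ωB97M-V/def2-TZVPD.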